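Start with what you can read straight off the drawing. In the azide `COC[N:6]=[N+:1]=[N-:7]`, N6 carries a methoxymethyl group, N1 sits in the centre of the three nitrogens, and N7 at the other end bears no group at all. In the alkene `C[C:3](CO)=[CH2:8]`, C3 bears a methyl group and a hydroxymethyl group, while C8 is a bare methylene end. Each molecule thus brings one substituted reacting atom and one unsubstituted one.

How can these two molecules join? Each end of the azide must bond to one carbon of the double bond, and a ring of five atoms closes. You have two ways of laying one molecule across the other. Here is the substituted carbon at terminal nitrogen path: `COC[N:6]=[N+:1]=[N-:7].C[C:3](CO)=[CH2:8]>>COC[N:6]1[N:1]=[N:7][C@@:3](C)(CO)[CH2:8]1`. On this path N6-C8 forms and N7-C3 forms, and the product is `COCN1C[C@](C)(CO)N=N1`. And here is the substituted carbon at substituted nitrogen path: `COC[N:6]=[N+:1]=[N-:7].C[C:3](CO)=[CH2:8]>>COC[N:6]1[N:1]=[N:7][CH2:8][C@:3]1(C)CO`. Now N6-C3 forms and N7-C8 forms, and the product is `COC[N:6]1[N:1]=[N:7][CH2:8][C@:3]1(C)CO`. On each path the carbon-carbon double bond drops to a single bond, and N6-N1 drops to a single bond as well. Look at the two rings: in one, C3 is bonded to the bare N7, and in the other, to N6 with its methoxymethyl group.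

What would a blind forecast say from the structures alone? The forecaster reasoned that N7 would be the more electrophilic end of the azide. It expected the methyl and hydroxymethyl groups on C3 to push electron density toward C8. That should make C8 the nucleophilic end of the alkene. The forecaster argued that joining C8 to N7 and C3 to N6 would be the electronic match. Against this, C3 would have to approach N6 on that path, and two substituted centres would sit side by side. The forecaster thought that the flexible methoxymethyl group could turn away from the incoming alkene. The forecaster expected that the electronic pairing would outweigh this. The forecaster expected that the substituted carbon at substituted nitrogen path would have the lower barrier.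

For the energies, unless something else is named, an energy here is an electronic energy at ωB97M-V/def2-TZVP on geometries from B3LYP-D3(BJ)/def2-SVP in the gas phase and a barrier is counted from the separated molecules. The blind forecast that the substituted carbon at substituted nitrogen path would have the lower barrier does not hold: the barrier in electronic energy above the separated molecules at ωB97M-V/def2-TZVP//B3LYP-D3(BJ)/def2-SVP in the gas phase on the substituted carbon at substituted nitrogen path, 20.1 kcal/mol, and that on the substituted carbon at terminal nitrogen path, 20.0 kcal/mol, are about the same.

Now walk to the saddle points themselves. What do they look like? At both, the reacting atoms form a ring of five atoms. Take one path and then the other: the calculation has N6-C8 at 2.16 Å and N7-C3 at 2.19 Å at the transition state of the substituted carbon at terminal nitrogen path, and beside it N6-C3 at 2.17 Å and N7-C8 at 2.11 Å at the transition state of the substituted carbon at substituted nitrogen path.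

What do you make of the two barriers when you set them side by side? The barrier in electronic energy above the separated molecules at ωB97M-V/def2-TZVP//B3LYP-D3(BJ)/def2-SVP in the gas phase of the substituted carbon at terminal nitrogen path and that of the substituted carbon at substituted nitrogen path lie 0.1 kcal/mol apart, which counts as about the same. The substituted carbon at terminal nitrogen path and the substituted carbon at substituted nitrogen path lie too close to name a winner.

What, then, sets the two transition states apart? You need one measure for this: by bond order is meant the Wiberg bond order in the IAO basis, at B3LYP-D3(BJ)/def2-SVP. How far have the forming bonds come? The mean share of their change in bond order that the two forming bonds have made at the transition state of the substituted carbon at substituted nitrogen path, 35%, and that at the transition state of the substituted carbon at terminal nitrogen path, 34%, are about the same. Where does that put the saddle points on their paths? The transition state is early in both paths. And do the two forming bonds keep pace with each other? The synchronicity at the transition state of the substituted carbon at terminal nitrogen path, 0.99, is larger than that at the transition state of the substituted carbon at substituted nitrogen path, 0.89.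

Where do the two paths end? The reaction energy in electronic energy between the separate, relaxed molecules of the two sides at ωB97M-V/def2-TZVP//B3LYP-D3(BJ)/def2-SVP in the gas phase on the substituted carbon at substituted nitrogen path, -35.8 kcal/mol, and that on the substituted carbon at terminal nitrogen path, -36.4 kcal/mol, are about the same.

Finally, what about the method that gave the geometries? The barrier in electronic energy above the separated molecules at B3LYP-D3(BJ)/def2-SVP in the gas phase on the substituted carbon at terminal nitrogen path, 12.2 kcal/mol, is lower than that on the substituted carbon at substituted nitrogen path, 13.8 kcal/mol.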